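`CCOC(=O)[c:1]1c(-c2cccs2)cs[c:7]1[NH:5][C:3](=[O:6])[CH2:2]OC(c1oc([N+](=O)[O-])cc1)=O`

On both sides of the step the same skeleton stands: a thiophene ring with an ethyl ester on C1, a thienyl group on the ring carbon beside C1, and the amide nitrogen N5 on C7, while the methylene C2 carries the nitrofuran ester through its oxygen. The molecule is `CCOC(=O)[c:1]1c(-c2cccs2)cs[c:7]1[NH:5][C:3](=[O:6])[CH2:2]OC(c1oc([N+](=O)[O-])cc1)=O`. The moving part is the bond C3-N5, about which the acyl group, with O6 and C2 on C3, swings against the ring. The step is a turn around the bond from carbon to nitrogen in an N-aryl amide. C7 and H5 trade places: C7 is on the side of O6 at the outset, H5 at the finish. A neural network potential named OrbMol v2 produced the coordinates and energies.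

The forecaster took the start for the usual secondary amide and the end, with the ring pushed toward C2, for the less favourable arrangement. It counted the contacts at the start: N5-H5 reaching the ester carbonyl on C1 and the acyloxy oxygen on C2, and O6 sitting by the ring sulfur. At the end it let H5 keep much of its contact with the ester, but it gave up the attraction between oxygen and sulfur, and it charged that form for C2 pressing on the sulfur side and for a worse alignment of the amide dipoles. For the barrier it looked to how strongly N5 donated into C3. The ring and its ester, it reasoned, competed for the nitrogen electrons and weakened the amide link, which brought the barrier below that of a simple alkyl amide. The electron-poor acyloxymethyl group and the loss of the stabilising contacts at the saddle point each added a little back. It pictured N5 puckering at the transition state as the bond lost its partial double character and stretched.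

The calculation follows the same path from the outset over the top to the finish. Gas-phase electronic energy is meant, counted from the starting form, unless noted. Along that path the molecule meets a barrier of 17.3 kcal/mol in electronic energy. The barrier rests on a single starting conformer. The guess for the barrier in electronic energy, 16.0 kcal/mol, came out 1.3 kcal/mol too low. Thermal terms then give 16.9 kcal/mol as the free energy of activation at 298 K (Grimme's treatment of low modes), and the tally also holds 9.9 kcal/mol in electronic energy for the reverse step. The step ends 7.4 kcal/mol above its start in electronic energy. In free energy at 298 K the end lies at 7.3 kcal/mol against the start. On end minus start in electronic energy the forecaster offered 6.0 kcal/mol, which is 1.4 kcal/mol too low. The potential was fitted to ωB97M-V with def2-TZVPD.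

The geometry comes next. C3-N5 passes from 1.36 Å at the outset to 1.44 Å at the top and to 1.38 Å at the finish. For the axis at the saddle point the guess, 1.44 Å, equals what was computed. The turn itself can be followed atom by atom. At the top the torsion angle O6-C3-N5-H5 comes to 67°; it is about 180° at the outset and about 5° at the finish. The torsion angle O6-C3-N5-C7 passes from about 0° through -69° at the top to about 175°. At the top both groups on N5 lean toward O6, one on each face of the carbonyl plane. The nitrogen gives a further reading. The total of the bond angles around N5 reads about 345° at the top, against 360° at the outset and 359° at the finish. The departure from flat about C7-N5 goes from about 0° at the outset to about 30° at the top and to about 20° at the finish. The neighbouring bonds at C3 complete the account. At the outset C3-O6 is 1.21 Å, at the top 1.19 Å, at the finish 1.21 Å. C3-C2 moves from 1.52 Å at the outset to 1.51 Å at the top and to 1.52 Å at the finish. This account covers one route over the top. Just one of the two paths over the top was followed.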